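On seeing `FC(F)(F)c1ccc([C@@H:6]([CH2:4][CH:7]=[CH2:5])[CH:1]=[CH2:8])cc1>>FC(F)(F)c1ccc(/[CH:6]=[CH:1]\[CH2:8][CH2:5][CH:7]=[CH2:4])cc1`, the forecaster thought of an aryl ring placed at one end of a bond that must break. The step drawn here, read from left to right, is a Cope rearrangement. What can be read off the drawing? C4-C6 breaks and C5-C8 forms. C7-C4 and C6-C1 rise to double bonds, while C5-C7 and C1-C8 drop to single bonds. C6 carries the ring, and the ring carries the trifluoromethyl group.

What has to be known beyond the drawing is how hard the step is and what its transition state looks like. The forecaster reasoned that the ring would conjugate with the allylic character growing at C6. That conjugation should ease the transition state relative to the reactant, and it should pull the geometry toward bond breaking. The forecaster judged that the barrier would stay well under that of the parent diene. The forecaster expected C4-C6 at the transition state to be a little longer than C5-C8. The new double bond C6-C1 would stand in conjugation with the ring in the product, and that should make the step clearly downhill. The forecaster concluded that this downhill pull would balance the bond-breaking character, so that the transition state would be central.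

Each of these claims needs a number, and energies need a convention. Unless something else is named, an energy here is an electronic energy at M06-2X/def2-TZVP on geometries from B3LYP-D3(BJ)/def2-SVP in the gas phase and a barrier is counted from the minimum at the reactant end of the path. What separates the two ends of the step? In the calculation the step has a reaction energy of -3.2 kcal/mol at M06-2X/def2-TZVP//B3LYP-D3(BJ)/def2-SVP in the gas phase, in electronic energy, between the minima at the two ends of the path. And how high is the climb between them? The calculation gives a 35.7 kcal/mol barrier at M06-2X/def2-TZVP//B3LYP-D3(BJ)/def2-SVP in the gas phase, in electronic energy, above the minimum at the reactant end of the path. The blind forecast of 29.5 kcal/mol for the barrier in electronic energy above the minimum at the reactant end of the path at M06-2X/def2-TZVP//B3LYP-D3(BJ)/def2-SVP in the gas phase proved 6.2 kcal/mol too low.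

Now the geometry, where the distances have to be checked one at a time. The reacting atoms of the optimised transition state lie in a ring of six atoms, a chair. What of the bond that breaks? The calculation has C4-C6 at 1.56 Å at the reactant end of the path and C4-C6 at 2.13 Å at the transition state. The forecast of 2.15 Å for C4-C6 proved 0.02 Å too long, which counts as a hit. What of the bond that forms? The optimised structures have C5-C8 at 1.55 Å at the product end of the path and C5-C8 at 2.18 Å at the transition state. The forecast of 2.05 Å for C5-C8 proved 0.13 Å too short, which counts as a hit. C4-C6 at the transition state, 2.13 Å, is shorter than C5-C8, 2.18 Å.

Can distances alone settle the look of the transition state? A second measure is worth having. The bond orders are of Wiberg's kind, in the IAO basis and the charges are IAO charges, at B3LYP-D3(BJ)/def2-SVP. The two bonds in question carry a C5-C8 bond order of 0.41 at the transition state and a C4-C6 bond order of 0.43. Around C7 stand a C7-C4 bond order of 1.43 and a C5-C7 bond order of 1.48. Around C1 stand a C6-C1 bond order of 1.36 and a C1-C8 bond order of 1.50.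

What of the charges on the atoms that meet? We find a charge of -0.29 e on C5 at the reactant end of the path and a charge of -0.30 e on C8. Next come a charge of -0.25 e on C5 at the transition state and a charge of -0.26 e on C8. And on the atoms that part? We find a charge of -0.23 e on C4 at the reactant end of the path and a charge of -0.10 e on C6. Next come a charge of -0.25 e on C4 at the transition state and a charge of -0.12 e on C6.

One question remains: where on the path does the transition state stand? The path has a single stage. C5-C8 has made 41% of its change in bond order at the transition state, and C4-C6 has made 55% of its change in bond order. The two forming and breaking bonds have made 48% of their change in bond order on average, and the calculation adds a synchronicity of 0.86 at the transition state. The blind forecast that the transition state would be central holds: the transition state is central.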